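A: Start with the reactant, `CC[C@:2]1(c2ccc(Br)cc2)[CH2:5][C:8](=O)[O:1]1`. It is a lactone with a four-membered ring. C2 carries an ethyl group and a para-bromophenyl group, and it is bonded to the ring oxygen O1 and to the methylene carbon C5.

B: And the other side of the ring?

A: C5 has two hydrogens and is bonded to C8, the carbonyl carbon. C8 is bonded to O1 as well, and that completes the ring as drawn. The bromine stands on the aryl ring, away from all of these atoms.

B: What does the step do to that ring?

A: The step as drawn is `CC[C@:2]1(c2ccc(Br)cc2)[CH2:5][C:8](=O)[O:1]1>>CC[C:2](c1ccc(Br)cc1)=[O:1].O=[C:8]=[CH2:5]`. Two bonds break, C5-C2 and O1-C8, and they lie on opposite edges of the ring. The ring comes apart into two molecules.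

B: What becomes of the remaining edges?

A: O1 stays on C2, and C2-O1 rises to a double bond. That gives the ketone `CCC(=O)c1ccc(Br)cc1`, with the ethyl and bromophenyl groups still on the same carbon. C5 stays on C8, and C5-C8 rises to a double bond. That gives ketene, `C=C=O`.

B: Is O1 still bonded to C8 in the products?

A: O1-C8 breaks, and the oxygen that remains on C8 is the exocyclic one of the lactone. No new pair of atoms is joined anywhere.

B: C2 is a stereocentre in the reactant. What about the ketone?

A: There that carbon has three neighbours, and the stereocentre is gone. The ethyl group and the aryl ring keep all their own bonds throughout.

B: Both breaks belong to one step, with one saddle point between the lactone and the two products. How high is that saddle point?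

A: Each number in a solvent rests on single points at the gas-phase geometries, in electronic energy at B3LYP-D3(BJ)/def2-SVP, and is set against the gas phase; the barrier is counted from the minimum at the reactant end of the path; up to 0.5 kcal/mol counts as about the same. The calculation finds a barrier of 47.9 kcal/mol in the gas phase.

B: In the conductor-like model acetonitrile lowers the barrier by 0.1 kcal/mol and toluene leaves it unchanged to the tenth of a kcal/mol: both count as about the same as in the gas phase. In SMD acetonitrile raises the barrier by 0.4 kcal/mol and toluene raises it by 0.4 kcal/mol: both count as about the same as in the gas phase.

A: The conductor-like model and SMD lie within 0.5 kcal/mol of each other in the barrier, for each solvent.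

B: By charge is meant the IAO charge.

A: The labelled atoms are O1, C2, C5 and C8, the ring atoms of the lactone as drawn: C5-C2 and O1-C8 break, and C2-O1 and C5-C8 rise to double bonds. Signs aside, the labelled atoms bear 0.16 e more charge at the transition state than at the reactant end of the path. In every 100 steps computed alike whose labelled atoms bear over 0.10 e more charge, signs aside, at the transition state, acetonitrile in the conductor-like model lowers the barrier in 62, raises it in 17 and leaves it about the same in 21: this step belongs to the 21 with about the same barrier; in SMD acetonitrile leaves this step's barrier about the same.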